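Start with the frontier orbitals, and for those the two molecules need names: partner A is `[CH:6]#[N+:4][S-:2]`, which bears S2, N4 and C6, and partner B is `C[C:7](=[O:5])c1cccc(OC(F)(F)F)c1`, which bears O5 and C7. Partner A has the HOMO of partner A at -6.3 eV at B3LYP-D3(BJ)/def2-SVP and the LUMO of partner A at -0.7 eV at B3LYP-D3(BJ)/def2-SVP. Partner B has the HOMO of partner B at -7.2 eV at B3LYP-D3(BJ)/def2-SVP and the LUMO of partner B at -2.1 eV at B3LYP-D3(BJ)/def2-SVP. Which filled orbital faces which empty one across the narrower gap? The gap from the HOMO of partner B to the LUMO of partner A at B3LYP-D3(BJ)/def2-SVP, 6.6 eV, is larger than the gap from the HOMO of partner A to the LUMO of partner B at B3LYP-D3(BJ)/def2-SVP, 4.2 eV.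

Now the drawing: `[CH:6]#[N+:4][S-:2].C[C:7](c1cccc(OC(F)(F)F)c1)=[O:5]>>C[C@:7]1(c2cccc(OC(F)(F)F)c2)[CH:6]=[N:4][S:2][O:5]1`. The step drawn here, read from left to right, is a 1,3-dipolar cycloaddition of a nitrile sulfide to a carbonyl group. This way round is one of two ways in which these two partners could add; calculation alone does not settle which way such partners take in an experiment.

Reading the structures: in partner A, C6 bears one hydrogen and is triple-bonded to N4, and N4 is bonded to S2, with a formal plus on N4 and a formal minus on S2. In partner B, C7 bears a methyl group and an aryl ring with a trifluoromethoxy group in the meta position, and C7 is double-bonded to O5. Two bonds form, C6-C7 and S2-O5. C7-O5 drops to a single bond. C6-N4 is drawn triple on the left and double on the right. The product carries a five-membered ring.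

Open questions: how far has each new bond come at the transition state, where does charge move, how high is the climb, and where does the step end?

The optimised saddle point, with a single imaginary frequency of 475i cm-1, has lengths of 1.95 Å for C6-C7 and 2.43 Å for S2-O5 at the transition state. At the other end of the path stand C6-C7 measuring 1.54 Å at the product end of the path and S2-O5 measuring 1.72 Å. For the bonding, bond orders are Wiberg bond orders in the IAO basis and charges are IAO charges, at B3LYP-D3(BJ)/def2-SVP. C6-C7 has made 47% of its change in bond order at the transition state, and S2-O5 has made 34% of its change in bond order. For the two multiple bonds, the transition state has C6-N4 with a bond order of 2.07 and C7-O5 with a bond order of 1.46. The saddle point is central, and the path has a single stage.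

Where does charge move? S2 in partner A carries -0.09 e on S2 at the reactant end of the path, then 0.26 e on S2 at the transition state. O5 in partner B carries -0.40 e on O5 at the reactant end of the path, then -0.47 e on O5 at the transition state.

Now for energies: unless the sentence names something else, read every energy as electronic energy at ωB97M-V/def2-TZVP on geometries from B3LYP-D3(BJ)/def2-SVP in the gas phase and every barrier as measured from the complex of the two partners. For the climb, the calculation gives a barrier of 26.7 kcal/mol at ωB97M-V/def2-TZVP//B3LYP-D3(BJ)/def2-SVP in the gas phase, in electronic energy, above the complex of the two partners. The path closes with a reaction energy of -15.6 kcal/mol at ωB97M-V/def2-TZVP//B3LYP-D3(BJ)/def2-SVP in the gas phase, in electronic energy, between the minima at the two ends of the path.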